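Student: How high is the barrier for this ring to split off its nitrogen, and what does each level of theory give for it?

Tutor: Begin with the bonds. In `F[C:9]1=[CH:1][CH2:4][N:5]=[N:2][CH2:8]1` two single bonds hold the nitrogen pair to the carbon frame. C4-N5 breaks, and C8-N2 breaks as well. Four other bonds change their order in the same step. C4-C1 rises to a double bond, and C9-C8 rises to a double bond too. C1-C9, drawn double in the ring, drops to a single bond. N2-N5 is drawn double in the ring and triple in the free molecule. The fluorine stays on C9 throughout. What leaves the six-membered ring is the open chain `C=CC(=C)F` and, beside it, `N#N`.

Now the questions. How much energy does it take to reach the saddle point? How much is set free once the two products are apart? And what does each of the other levels make of the same structures? A word on conventions comes before any value: what follows is electronic energy at B3LYP-D3(BJ)/def2-SVP in the gas phase wherever nothing else is named, with each barrier counted from the reactant at its lowest located minimum.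

The saddle point and the minima on both sides were optimised at that level, and there the step has a barrier of 9.4 kcal/mol in electronic energy above the reactant at its lowest located minimum at B3LYP-D3(BJ)/def2-SVP in the gas phase. For the products the same treatment yields a reaction energy in electronic energy between the separate, relaxed molecules of the two sides at B3LYP-D3(BJ)/def2-SVP in the gas phase that comes to -34.7 kcal/mol.

Every other level is a single point on those geometries. I take them by name, starting with the relatives of the home level. One of them returns a barrier of 8.7 kcal/mol in electronic energy above the reactant at its lowest located minimum at B3LYP/6-31G(d)//B3LYP-D3(BJ)/def2-SVP in the gas phase. As for the difference, set against B3LYP-D3(BJ)/def2-SVP, B3LYP/6-31G(d)//B3LYP-D3(BJ)/def2-SVP moves the barrier, counted from the reactant at its lowest located minimum, by 0.7 kcal/mol, which counts as about the same, both in electronic energy in the gas phase. Next comes a barrier of 7.7 kcal/mol in electronic energy above the reactant at its lowest located minimum at B3LYP-D3(BJ)/def2-TZVP//B3LYP-D3(BJ)/def2-SVP in the gas phase. Here, set against B3LYP-D3(BJ)/def2-SVP, B3LYP-D3(BJ)/def2-TZVP//B3LYP-D3(BJ)/def2-SVP lowers the barrier, counted from the reactant at its lowest located minimum, by 1.7 kcal/mol, both in electronic energy in the gas phase.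

Then a level of another name, which has a barrier of 11.1 kcal/mol in electronic energy above the reactant at its lowest located minimum at M06-2X/6-311+G(d,p)//B3LYP-D3(BJ)/def2-SVP in the gas phase. In this case, set against B3LYP-D3(BJ)/def2-SVP, M06-2X/6-311+G(d,p)//B3LYP-D3(BJ)/def2-SVP raises the barrier, counted from the reactant at its lowest located minimum, by 1.7 kcal/mol, both in electronic energy in the gas phase.

Two levels remain, and they share a name apart from the basis set. For one of them, set against B3LYP-D3(BJ)/def2-SVP, ωB97X-D/6-311+G(d,p)//B3LYP-D3(BJ)/def2-SVP raises the barrier, counted from the reactant at its lowest located minimum, by 3.5 kcal/mol, both in electronic energy in the gas phase. For the other, set against B3LYP-D3(BJ)/def2-SVP, ωB97X-D/def2-SVP//B3LYP-D3(BJ)/def2-SVP raises the barrier, counted from the reactant at its lowest located minimum, by 5.6 kcal/mol, both in electronic energy in the gas phase.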